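`c1cc(-c2ccoc2)[n:5][c:4]([N:8]=[N+:1]=[N-:2])c1>>c1cc(-c2ccoc2)[n:5]2[n:2][n:1][n:8][c:4]2c1`

`Fc1cc(F)cc(-c2ccc[c:4]([N:8]=[N+:1]=[N-:2])[n:5]2)c1>>Fc1cc(F)cc(-c2ccc[c:4]3[n:8][n:1][n:2][n:5]23)c1`

As drawn, from left to right, either reaction is an azide-tetrazole ring closure.

The 3-furyl member and the 3,5-difluorophenyl member share the same working end: a six-membered pyridine ring with its nitrogen N5 and, beside it, the ring carbon C4, which carries an azide chain through N8. The chain runs N8, N1, N2, and N2 is the free terminal nitrogen. In both, N2 bonds to the ring nitrogen, and N5-N2 is the one new bond. No bond breaks as drawn. C4-N8 gains double-bond character. The new ring has five atoms, C4, N8, N1, N2 and N5, which makes four nitrogens and one carbon, and it shares C4 and N5 with the pyridine ring. The products are fused bicyclic tetrazoles with no open azide chain left.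

The one change is the group on the ring carbon on the other side of N5. That carbon is bonded to N5, so the group sits next to an atom that gains a bond and on no reacting atom itself. In the 3-furyl member it is a five-membered furan ring with one oxygen, joined through a carbon that is not bonded to that oxygen. In the 3,5-difluorophenyl member it is a benzene ring with two fluorines, both meta to the joining carbon.

Either member's barrier starts from the reactant at its lowest located minimum; gaps of 1.0 kcal/mol or less are left uncalled; the numbers compared are electronic energies in the gas phase; the geometries come from B3LYP-D3(BJ)/def2-SVP for both levels.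

The 3-furyl member's barrier stands at 20.7 kcal/mol and the 3,5-difluorophenyl member's at 22.3 kcal/mol at B3LYP/def2-SVP: the 3-furyl member has the lower barrier, by 1.6 kcal/mol.

At B3LYP-D3(BJ)/def2-SVP the barrier is 19.6 kcal/mol for the 3-furyl member and 21.2 kcal/mol for the 3,5-difluorophenyl member; the gap is 1.6 kcal/mol, and the lower barrier is the 3-furyl member's.

Between B3LYP/def2-SVP and B3LYP-D3(BJ)/def2-SVP the two barriers move by -1.1 kcal/mol (the 3-furyl member) and -1.1 kcal/mol (the 3,5-difluorophenyl member): taken as the 3,5-difluorophenyl member's barrier less the 3-furyl member's, the gap is +1.6 kcal/mol before the change and after, the same to the tenth.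

Across 424 counted pairs of 368 reactions in this class, 0.6 kcal/mol is the median size of a barrier's move and 0.1 kcal/mol that of a gap's; eight of ten gaps move by 0.1 kcal/mol or less; counted over the 86 pairs whose gap is called at B3LYP/def2-SVP: the same order at B3LYP-D3(BJ)/def2-SVP in 79, the other order in none, too close to call in 7; the count takes in this pair too.

For a further pair of this class, the estimate of the gap at B3LYP-D3(BJ)/def2-SVP is the gap at B3LYP/def2-SVP, to within 0.1 kcal/mol in eight cases of ten; a barrier by itself moves by 0.6 kcal/mol in the median, at least twice as far as a gap (0.1 kcal/mol); what is counted is what the change of level does to a pair's gap, not the error of either level.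

Here the gap moves by 0.0 kcal/mol, which is within the allowance of 0.1 kcal/mol; the order of the two holds, with the 3-furyl member the lower at B3LYP/def2-SVP as at B3LYP-D3(BJ)/def2-SVP.

How often such an estimate holds was counted on some computed cases of the class; for further cases it may hold less often.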